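The first thought on seeing the structures would be that four ring nitrogens should leave the six-membered ring strongly electron-poor. The step as drawn is `C1CC([c:4]2[n:7][n:2][cH:8][n:1][n:5]2)C1.[CH:10]#[CH:6]>>C1CC([C@:4]23[N:7]=[N:2][C@H:8]([N:1]=[N:5]2)[CH:10]=[CH:6]3)C1`. As drawn, from left to right, this step is a Diels-Alder reaction of an azine with an alkyne. Partner A is `[cH:8]1[n:2][n:7][c:4](C2CCC2)[n:5][n:1]1`, which bears N1, N2, C4, N5, N7 and C8, and partner B is `[CH:10]#[CH:6]`, which bears C6 and C10. The drawing fixes what must change. Two new carbon-carbon bonds form, C8-C10 and C4-C6, and a two-carbon bridge closes across the ring. N1-N5 and N2-N7 rise to double bonds, while C8-N1, C8-N2, N5-C4 and N7-C4 drop to single bonds and C10-C6 drops from a triple to a double bond. C4 carries the cyclobutyl group and C8 carries hydrogen. The two carbons of acetylene are alike as drawn.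

The forecaster expected a low empty orbital on the ring. It reasoned that this orbital should meet the occupied orbital of the alkyne. The forecaster judged acetylene a poor partner with a high ionization energy. It reasoned that the orbital gap should be less favourable for that reason. From this gap it inferred a value for the barrier. The forecaster reasoned that any difference between the forming bonds should come from the ring. It thought that the cyclobutyl group should hold back the bond at C4. The forecaster expected C8-C10 to be the shorter forming bond, and it expected C4-C6 to be the longer one. The forecaster argued that the pi system of the ring must be disrupted. It concluded that the transition state should be central.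

The optimised saddle point has a C8-C10 distance of 2.15 Å at the transition state. The forecast of 2.15 Å for C8-C10 turned out exactly right, which counts as a hit. At the other terminus stands a C4-C6 distance of 2.19 Å, and the forecast of 2.30 Å for C4-C6 turned out 0.11 Å too long, which counts as a hit. C8-C10 at the transition state, 2.15 Å, is shorter than C4-C6, 2.19 Å. For scale, the bonds of the adduct come to a C8-C10 distance of 1.49 Å at the product end of the path and a C4-C6 distance of 1.49 Å.

The next question is how high the climb to this structure is. For its height, unless something else is named, an energy here is an electronic energy at ωB97M-V/def2-TZVP on geometries from B3LYP-D3(BJ)/def2-SVP in the gas phase and a barrier is counted from the separated molecules. Keeping the structures of the saddle point and of the minima on both sides as B3LYP-D3(BJ)/def2-SVP gave them, the barrier in electronic energy above the separated molecules in the gas phase is 13.6 kcal/mol at B3LYP-D3(BJ)/def2-SVP, 10.3 kcal/mol at PBE0-D3(BJ)/def2-SVP, 12.2 kcal/mol at PBE0-D3(BJ)/def2-TZVP, 18.1 kcal/mol at ωB97X-D/6-311+G(d,p) and 17.2 kcal/mol at ωB97M-V/def2-TZVP. The blind forecast of 22.0 kcal/mol for the barrier in electronic energy above the separated molecules at ωB97M-V/def2-TZVP//B3LYP-D3(BJ)/def2-SVP in the gas phase turned out 4.8 kcal/mol too high. Beyond the saddle point lies the adduct, with a reaction energy of -40.5 kcal/mol at ωB97M-V/def2-TZVP//B3LYP-D3(BJ)/def2-SVP in the gas phase, in electronic energy, between the separate, relaxed molecules of the two sides. The medium can also be varied. With one continuum model, the barrier, counted from the separated molecules, moves by 0.0 kcal/mol on the way from the gas phase into a conductor-like polarizable continuum model of acetonitrile, at B3LYP-D3(BJ)/def2-SVP, in electronic energy: the two values count as about the same. With the other, the barrier, counted from the separated molecules, rises by 1.4 kcal/mol on the way from the gas phase into the SMD (solvation model based on density) continuum model of acetonitrile, at B3LYP-D3(BJ)/def2-SVP, in electronic energy.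

What goes into the climb can be split by partner. The saddle-point geometry demands 18.4 kcal/mol of electronic energy to distort partner A into its transition-state shape at B3LYP-D3(BJ)/def2-SVP in the gas phase. For the alkyne, the same geometry demands 8.9 kcal/mol of electronic energy to distort partner B into its transition-state shape at B3LYP-D3(BJ)/def2-SVP in the gas phase. Against these stands an electronic interaction energy of -13.8 kcal/mol between the two distorted partners at the transition state at B3LYP-D3(BJ)/def2-SVP in the gas phase.

The frontier orbitals come next. The ring molecule has the HOMO of partner A at -6.5 eV at B3LYP-D3(BJ)/def2-SVP and the LUMO of partner A at -3.0 eV at B3LYP-D3(BJ)/def2-SVP. The alkyne has the HOMO of partner B at -8.0 eV at B3LYP-D3(BJ)/def2-SVP and the LUMO of partner B at 1.0 eV at B3LYP-D3(BJ)/def2-SVP. The gap from the HOMO of partner B to the LUMO of partner A at B3LYP-D3(BJ)/def2-SVP, 5.0 eV, is smaller than the gap from the HOMO of partner A to the LUMO of partner B at B3LYP-D3(BJ)/def2-SVP, 7.4 eV. By bond order is meant the Wiberg bond order in the IAO basis, by charge the IAO charge, at B3LYP-D3(BJ)/def2-SVP. Across the forming bonds, partner B has given up 0.07 e of charge at the transition state, and partner A has taken up 0.07 e of charge at the transition state.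

How far have the bonds come at the saddle point? The two new bonds show a bond order of 0.33 for C8-C10 at the transition state and a bond order of 0.31 for C4-C6. The two nitrogen-nitrogen bonds show a bond order of 1.60 for N1-N5 and a bond order of 1.59 for N2-N7. The bridge carbons keep a bond order of 2.56 for C10-C6. C8-C10 has covered 32% of the way to its product bond order, and C4-C6 has covered 30% of the way to its product bond order. C8-C10 and C4-C6 are about equally far along at the transition state, with a synchronicity of 0.97 at the transition state. The two forming bonds have made 31% of their change in bond order on average at the transition state. The path has a single stage. The blind forecast that the transition state would be central does not hold: this is an early transition state.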